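The methyl member: `C/[N+:2]([CH2-:9])=[CH:8]/C#N.C[CH:3]=[CH2:4]>>C[N:2]1[CH2:9][C@@H:3](C)[CH2:4][C@@H:8]1C#N`

The dimethylcarbamoyl member: `C/[N+:2]([CH2-:9])=[CH:8]/C#N.CN(C)C(=O)[CH:3]=[CH2:4]>>CN(C)C(=O)[C@@H:3]1[CH2:9][N:2](C)[C@@H:8](C#N)[CH2:4]1`

Taken from left to right as drawn, each of the two reactions is a 1,3-dipolar cycloaddition of an azomethine ylide to an alkene.

One thing separates the two drawings: the group on C3, a methyl group in the methyl member and a dimethylcarbamoyl group in the dimethylcarbamoyl member. The left-hand side of each reaction holds two molecules. One is the same ylide in both: N2 carries a methyl group, the negatively charged methylene end C9 and a double bond to C8, which bears the cyano group; N2 has the positive charge. The other is a terminal alkene, with C4 its unsubstituted end and C3 the carbon with the changed group. The right-hand side of each is one neutral molecule, a five-membered ring with one nitrogen. Its ring atoms run N2, C9, C3, C4, C8 and back to N2. Two bonds are new on the right, C8-C4 and C9-C3, the same two in both members. C4-C3 drops to a single bond, the double bond from N2 to C8 is a single bond on the right as well, and the charges on N2 and C9 are gone. The changed group sits directly on C3, an atom whose bonds change, on both sides: on the alkene carbon at the left, on a ring carbon joined to C9 and C4 at the right.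

The four numbers rest on the structures optimised at B3LYP-D3(BJ)/def2-SVP; lower means further towards the negative; at 1.0 kcal/mol or less apart, two reaction energies are too close to call; either member's reaction energy is a difference between the separate, relaxed molecules of the two sides: right-hand side less left-hand side; neither the kind of energy nor the medium changes: each number is an electronic reaction energy in the gas phase.

Taken at B3LYP-D3(BJ)/def2-SVP, the reaction energy is -56.6 kcal/mol in the methyl member's case and -58.6 kcal/mol in the dimethylcarbamoyl member's: a difference of 2.0 kcal/mol, and the dimethylcarbamoyl member lies lower.

The methyl member has a reaction energy of -50.1 kcal/mol at B3LYP-D3(BJ)/def2-TZVP, the dimethylcarbamoyl member one of -52.0 kcal/mol; the two differ by 1.9 kcal/mol, with the dimethylcarbamoyl member the lower.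

Run the dimethylcarbamoyl member's reaction forwards and the methyl member's backwards, on paper: the energy of that exchange is the dimethylcarbamoyl member's reaction energy less the methyl member's.

The step from B3LYP-D3(BJ)/def2-SVP to B3LYP-D3(BJ)/def2-TZVP changes the reaction energy of the methyl member by +6.5 kcal/mol and that of the dimethylcarbamoyl member by +6.6 kcal/mol; with its sign, the difference is -2.0 kcal/mol before and -1.9 kcal/mol after the change, 0.1 kcal/mol apart.

In this class, where 603 pairs of 487 reactions are counted, the median sizes are 6.9 kcal/mol for the shift of a reaction energy and 0.5 kcal/mol for the change of a difference; in eight pairs out of ten the change stays at 1.1 kcal/mol or less; 488 pairs can be ranked at B3LYP-D3(BJ)/def2-SVP, and at B3LYP-D3(BJ)/def2-TZVP the ranking is unchanged in 441, reversed in none and lost, as too close, in 47; this pair is one of the pairs counted for the class.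

If a further pair from the class is to be judged, take the difference at B3LYP-D3(BJ)/def2-TZVP to be its value at B3LYP-D3(BJ)/def2-SVP: within 1.1 kcal/mol of that value eight times out of ten; the lower member stays the lower in 441 of 488 pairs that can be ranked; single reaction energies are shifted at least twice as much, 6.9 kcal/mol against 0.5 kcal/mol in the median; agreement between the two settings is counted; the accuracy of either level is a separate matter.

Held against that rule, this pair's difference changes by 0.1 kcal/mol, within the rule's 1.1 kcal/mol; and the dimethylcarbamoyl member keeps the lower reaction energy from B3LYP-D3(BJ)/def2-SVP to B3LYP-D3(BJ)/def2-TZVP.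

How often such an estimate holds was counted on some computed cases of the class; for further cases it may hold less often.

B3LYP-D3(BJ)/def2-TZVP puts the reaction energies too high: on the same geometries ωB97M-V/def2-TZVP gives -62.8 kcal/mol for the methyl member and -65.6 kcal/mol for the dimethylcarbamoyl member.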